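The forecaster could see the two drawn structures, the list of bonds that change, and the method and medium to be used; it could see no energy, no length and no bond order. The reactant is `C/C(O)=C(\N)N=C=O`, an open chain, and its labelled form is `C/[C:7](O)=[C:4](\N)[N:8]=[C:3]=O`. C7 carries a methyl group and a hydroxyl group and is drawn with a double bond to C4. C4 carries an amino group and the nitrogen N8 of an isocyanate group, whose central carbon is C3. The product is `C[C:7]1(O)[C:3](=O)[N:8]=[C:4]1N`, a ring of four atoms made of C7, C3, N8 and C4. Reading from one drawing to the other, C7-C3 forms, and nothing breaks. C4-C7 drops to a single bond, C4-N8 rises to a double bond, and N8-C3 drops to a single bond, while C3 keeps its oxygen as a ring carbonyl group.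

From these structures the forecaster reasoned toward three things. It thought that the hydroxyl oxygen and the amino group would push electron density onto C7, but it was mistaken about the hydroxyl oxygen, which pushes π density onto C4; of the two, only the amino group enriches C7. It reasoned that the isocyanate carbon would be a willing partner for such a carbon, so that the polarity of the two ends should help the closure. Against this the forecaster argued that the isocyanate would have to bend and that the chain would have to twist for C7 to reach C3. The forecaster also expected that part of the conjugation between the enol and the amino group would be given up. On balance the forecaster expected a barrier above that of a plain nucleophilic addition and below that of a thermal closure of the cyclobutene kind. The forecaster judged that the two ends of the path should lie close in energy, and it inferred that the saddle point would therefore stand in the middle of the path. There the new bond was expected to be still long.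

The calculation is taken up at the geometry of the saddle point, where the reacting atoms form a ring of four atoms. The optimised structure has a single imaginary frequency of 497i cm-1, and the path runs in one stage. The new bond appears there with C7-C3 at 2.10 Å at the transition state, against C7-C3 at 1.58 Å at the product end of the path. On that distance, the blind forecast of 2.05 Å for C7-C3 at the transition state was 0.05 Å too short, which counts as a hit.

The next question is how far the bonding has moved at this point, and one convention is needed for it: by bond order is meant the Wiberg bond order in the IAO basis, by charge the IAO charge, at B3LYP-D3(BJ)/def2-SVP. The forming bond shows a C7-C3 bond order of 0.37 at the transition state, and C7-C3 has covered 40% of the way to its product bond order. Around the ring the computed structure has a C4-C7 bond order of 1.20, a C4-N8 bond order of 1.20 and an N8-C3 bond order of 1.44. The charges at the two ends of the new bond can be set beside their values in the open chain. C7 bears 0.09 e on C7 at the reactant end of the path and 0.02 e on C7 at the transition state. C3 bears 0.52 e on C3 at the reactant end of the path and 0.48 e on C3 at the transition state. As for the place of the saddle point on the path, the blind forecast that the transition state would be central holds: the saddle point is central.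

What remains is the energy, and here the convention is this: energies are given in electronic energy at ωB97M-V/def2-TZVP//B3LYP-D3(BJ)/def2-SVP in the gas phase, unless something else is named, and a barrier is counted from the minimum at the reactant end of the path. Between chain and ring the calculation finds a reaction energy of 0.1 kcal/mol in electronic energy between the minima at the two ends of the path at ωB97M-V/def2-TZVP//B3LYP-D3(BJ)/def2-SVP in the gas phase. The closure itself has a 33.9 kcal/mol barrier in electronic energy above the minimum at the reactant end of the path at ωB97M-V/def2-TZVP//B3LYP-D3(BJ)/def2-SVP in the gas phase. The blind forecast of 27.0 kcal/mol for the barrier in electronic energy above the minimum at the reactant end of the path at ωB97M-V/def2-TZVP//B3LYP-D3(BJ)/def2-SVP in the gas phase was 6.9 kcal/mol too low.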